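`COC(=O)O[C:5](=[CH2:8])[CH2:7][O:6][C:9]#[N:4]`

The central carbon C5 carries the oxygen of a methyl carbonate group and is double-bonded to the methylene end C8; its other neighbour, the methylene carbon C7, is joined to O6 of a cyanate group, in which C9 is triple-bonded to N4. The step as drawn is `COC(=O)O[C:5](=[CH2:8])[CH2:7][O:6][C:9]#[N:4]>>COC(=O)O[C:5]([CH2:8][N:4]=[C:9]=[O:6])=[CH2:7]`. As drawn, from left to right, this step is a [3,3]-sigmatropic rearrangement of an allylic cyanate or thiocyanate to an isocyanate or isothiocyanate. N4-C8 forms and O6-C7 breaks. C5-C8 drops to a single bond, C7-C5 rises to a double bond and C9-O6 rises to a double bond, while N4-C9, triple as drawn, becomes a double bond in the isocyanate.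

From the structures one would expect one stage with a single transition state and no intermediate such as an ion pair. The forecaster mistook the cyanate oxygen for a poor leaving group, though oxygen-bound cyanate is a fairly good one, and reasoned that an allyl cation would be too poorly stabilized to exist on its own. The forecaster thought that the oxygen on C5 would stabilize the partial positive charge developing on the allyl fragment, and that this should lower the barrier, but the premise is probably mistaken: a carbonate oxygen on the middle carbon of the allyl unit withdraws electrons inductively and cannot share that charge by resonance. The forecaster reasoned that the cumulated nitrogen-carbon-oxygen unit would be more stable than the oxygen-bound nitrile, so the transition state should come early. The forecaster argued that cleavage of O6-C7 should lead N4-C8, since the substituent on C5, on the same probably mistaken view of it, would favour charge separation toward an allyl cation and a cyanate-like anion.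

In what follows, energies are given in electronic energy at B3LYP-D3(BJ)/def2-SVP in the gas phase and a barrier is counted from the minimum at the reactant end of the path, unless something else is named. Throughout, charges are IAO charges and bond orders are Wiberg bond orders in the IAO basis. Where on the path does the saddle point lie? The transition state comes at 36% of the stretch of the path in which the bonds change. The two bonds to look at there are N4-C8 and O6-C7: 36% into the stretch of the path in which the bonds change, the electronic energy at B3LYP-D3(BJ)/def2-SVP in the gas phase stands at 17.7 kcal/mol above the minimum at the reactant end of the path; N4-C8 is 2.38 Å long (bond order 0.20), O6-C7 is 2.02 Å long (0.36). The blind forecast that the transition state would be early holds: judged by how far the bond changes have come, the transition state is early.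

In the calculation, the climb to this saddle point comes out as a 21.2 kcal/mol barrier at ωB97M-V/def2-TZVP//B3LYP-D3(BJ)/def2-SVP in the gas phase, in electronic energy, above the minimum at the reactant end of the path and as a 17.7 kcal/mol barrier at B3LYP-D3(BJ)/def2-SVP in the gas phase, in electronic energy, above the minimum at the reactant end of the path. The blind forecast of 23.0 kcal/mol for the barrier in electronic energy above the minimum at the reactant end of the path at B3LYP-D3(BJ)/def2-SVP in the gas phase lies 5.3 kcal/mol over the calculated value.

Do N4-C8 and O6-C7 change together or one after the other? The blind forecast that O6-C7 would change before N4-C8 along the path holds: along the path O6-C7 changes before N4-C8. In figures, O6-C7 has made half of its change by 30% of the stretch of the path in which the bonds change, and N4-C8 has made half of its change by 61% of that stretch. And how many stages does the path have? The blind forecast that the path would run in one stage holds: the path runs in one stage.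

Next in view are N4-C8 and O6-C7 once more: 97% into the stretch of the path in which the bonds change, the electronic energy at B3LYP-D3(BJ)/def2-SVP in the gas phase stands at 13.7 kcal/mol below the minimum at the reactant end of the path; N4-C8 is 1.52 Å long (bond order 0.89), O6-C7 is 2.67 Å long (0.01). At 97% of that stretch the path is not yet at its end: the energy there lies 18.3 kcal/mol above the minimum at the product end of the path. The step has a reaction energy of -32.0 kcal/mol at B3LYP-D3(BJ)/def2-SVP in the gas phase, in electronic energy, between the minima at the two ends of the path.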